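Which bonds are new when this ketene and this alkyne give the ring on the right, and what margin do I keep for a further step of the class?

Good question; start with the groups on the reacting atoms, as drawn in `C[C:10](=[O:8])[CH:1]=[C:4]=[O:3].CC[C:6]#[CH:9]>>CC[c:6]1[o:8][c:10](C)[cH:1][c:4](=[O:3])[cH:9]1`.

As drawn, from left to right, this step is a [4+2] cycloaddition of an alpha-oxoketene with an alkyne to a 4H-pyran-4-one.

On the left, the ketene carries an acetyl group on C1: C10 bears a methyl group and a double bond to O8. C1, with one hydrogen, is joined by a double bond to C4, the ketene carbon, which holds O3 by a further double bond. The other molecule is a terminal alkyne: C6 bears an ethyl group, C9 bears a hydrogen, and a triple bond joins them. On the right stands one molecule with a six-membered ring of one oxygen and five carbons. Its new bonds are O8-C6 and C4-C9, and no bond breaks as drawn. O8-C10 drops to a single bond, C1-C4 drops to a single bond, and C10-C1 rises to a double bond. C6-C9 stands as a double bond in the ring. The methyl group sits on C10 and the ethyl group on C6, with O8 between those two carbons, while C1 and C9 each carry one hydrogen on either side of C4.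

Each reaction energy is taken between the separate, relaxed molecules of the two sides; electronic energies in the gas phase are used throughout; the two levels differ in how the energy is computed, not in the structures: the geometries are those of B3LYP-D3(BJ)/def2-SVP. The reaction energy of this step is -64.8 kcal/mol at B3LYP-D3(BJ)/def2-SVP, -57.1 kcal/mol at B3LYP-D3(BJ)/def2-TZVP, a shift of +7.7 kcal/mol. For this class (277 counted steps), shifts run from +7.0 kcal/mol to +8.8 kcal/mol in eight cases of ten, with a median of +7.7 kcal/mol; this step, one of those counted, lies inside that span. For a further step of this class, its reaction energy at B3LYP-D3(BJ)/def2-SVP plus 7.7 kcal/mol stands for the one at B3LYP-D3(BJ)/def2-TZVP, usually to within 1.1 kcal/mol, that span's farthest reach from its median; the margin is on the shift between the two levels alone, not on how accurate either level is. On this step -64.8 kcal/mol plus 7.7 kcal/mol gives -57.1 kcal/mol, which is the value computed at B3LYP-D3(BJ)/def2-TZVP to the tenth.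

How often such an estimate holds was counted on some computed cases of the class; for further cases it may hold less often.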